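In `C[SiH:6](C)[CH2:5][C:8](c1cccc(Br)c1)=[O:4]>>C[SiH:6](C)[O:4][C:8](c1cccc(Br)c1)=[CH2:5]`, Si6-O4 has to be made and Si6-C5 has to be broken. As drawn, from left to right, this step is a 1,3-shift of a silyl group from carbon to oxygen. The reactant is a ketone. Its carbonyl carbon C8 carries three partners: O4 through a double bond, a phenyl ring through a single bond, and the methylene carbon C5. Bromine stands on that phenyl ring, meta to the ring carbon joined to C8. C5 carries two hydrogens and, through the bond that is to break, the silicon atom Si6. Si6 has four substituents in the reactant: C5, two methyl groups and one hydrogen. O4 has C8 as its single partner and carries no silicon. Si6 and O4 stand at the two ends of a chain of four atoms, with C5 and C8 between them. The two methyl groups and the hydrogen on Si6 are drawn on that atom on both sides of the arrow, and the bromophenyl ring is drawn on C8 on both sides as well. Neither structure carries a formal charge. Within the chain, C5-C8 rises to a double bond, and C8-O4 drops to a single bond. The product is a silyl enol ether. New in it are the Si6-O4 bond and the C5-C8 double bond: O4 now bridges Si6 and C8, and C5 is a terminal methylene carbon bearing two hydrogens. Geometries from B3LYP-D3(BJ)/def2-SVP; on them electronic energies in the gas phase, barriers from the reactant at its lowest located minimum. 30.3 kcal/mol at M06-2X/def2-TZVP, 29.6 kcal/mol at ωB97M-V/def2-TZVP: this step's barrier moves by -0.7 kcal/mol between the two. The class's own record, 118 steps computed alike: a median move of -0.6 kcal/mol, eight of ten from -0.9 kcal/mol to -0.4 kcal/mol: this step lies inside that span. Add the class's median to a barrier at M06-2X/def2-TZVP: in eight of ten or more of these steps the sum lay within 0.3 kcal/mol of the barrier at ωB97M-V/def2-TZVP; on a next step of the class allow for as much. This step's own sum, 29.7 kcal/mol, misses its barrier at ωB97M-V/def2-TZVP by 0.1 kcal/mol: within the allowance; with nothing added the two barriers lie 0.7 kcal/mol apart; this step is itself among the 118 steps counted.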